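The alkene `[CH2:7]=[C:4](C)CO` carries two different ends. C4 bears a methyl group and a hydroxymethyl group, while C7 is a plain methylene end. Its partner is the peroxyacid `C[C:2](=[O:6])[O:8][OH:5]`, in which the carbonyl carbon C2 is joined to the carbonyl oxygen O6 and to O8, O8 is joined to the outer oxygen O5, and O5 carries H5. The products are the epoxide `C[C@@:4]1(CO)[CH2:7][O:5]1` and the acid `C[C:2](=[O:8])[OH:6]`. Reading the two sides against each other, O5 must end up bonded to both alkene carbons: C7-O5 forms and C4-O5 forms, so a three-membered ring closes. The peroxide bond O5-O8 breaks. The proton changes its oxygen: O5-H5 breaks and H5-O6 forms. In the same step C7-C4 and C2-O6 each drop to a single bond, and C2-O8 rises to a double bond.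

From these structures the forecaster pictured a transfer of the outer oxygen to both carbons through a single transition state, and it expected the path to run in one stage. The forecaster reasoned that C4 should take up partial positive charge better than the methylene end. Mistakenly reversing the usual rule, by which an electrophile bonds first to the carbon less able to bear positive charge, the forecaster therefore expected the oxygen to lean toward C4, so that C4-O5 would change ahead of C7-O5. The forecaster thought that the neighbouring hydroxymethyl group might anchor the reagent on that side. The forecaster judged that oxygen transfer of this kind should release much energy, and it expected an early transition state on that ground. The barrier was expected to be the usual one for such an oxygen transfer.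

Two conventions are needed to follow the path: the level is B3LYP-D3(BJ)/def2-SVP in the gas phase and the energies are given in electronic energy, unless something else is named; a barrier is counted from the complex of the two partners. Further, by bond order is meant the Wiberg bond order in the IAO basis.

What stands where at the reactant end of the stretch? The distances from O5 to the two carbons and the state of the peroxide bond are the things to look at: at 1% of the stretch of the path in which the bonds change the electronic energy at B3LYP-D3(BJ)/def2-SVP in the gas phase is 9.2 kcal/mol above the complex of the two partners, with C7-O5 at 2.41 Å (bond order 0.06), C4-O5 at 2.53 Å (0.04), H5-O6 at 1.73 Å (0.10), O5-H5 at 0.99 Å (0.74), O5-O8 at 1.49 Å (0.90).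

Where does the saddle point come? In the calculation, the transition state lies at 39% of the stretch of the path in which the bonds change. The climb to it comes out as a barrier of 18.0 kcal/mol in electronic energy above the complex of the two partners at B3LYP-D3(BJ)/def2-SVP in the gas phase. A single-point energy on the same geometry gives a barrier of 27.1 kcal/mol in electronic energy above the complex of the two partners at ωB97M-V/def2-TZVP//B3LYP-D3(BJ)/def2-SVP in the gas phase. On the height of the climb, the blind forecast of 16.0 kcal/mol for the barrier in electronic energy above the complex of the two partners at B3LYP-D3(BJ)/def2-SVP in the gas phase lies 2.0 kcal/mol under the calculated value and counts as a hit. As to the place of the saddle point, the blind forecast that the transition state would be early holds: judged by how far the bond changes have come, the transition state is early.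

Which bonds move in which sequence? For the peroxide bond and the proton, along the path O5-H5 lags behind O5-O8. The carbon end tells its own part: along the path C7-O5 changes before H5-O6. The two bonds to H5 form a pair, and along the path H5-O6 and O5-H5 change together. The blind forecast that C4-O5 would change before C7-O5 along the path has the numbers leaning against it: the lengths and bond orders at both ends of the stretch put C7-O5 ahead, though not by enough on every measure for a firm call. Regarding the number of stages, the forecast that the path would run in one stage holds: the path runs in one stage.

What remains is the product end, where the ring bonds, the place of H5 between its two oxygens and the separation of O5 from O8 deserve a look: at 99% of the stretch of the path in which the bonds change the electronic energy at B3LYP-D3(BJ)/def2-SVP in the gas phase is 26.4 kcal/mol below the complex of the two partners, with C7-O5 at 1.48 Å (bond order 0.91), C4-O5 at 1.75 Å (0.73), H5-O6 at 1.01 Å (0.69), O5-H5 at 1.58 Å (0.17), O5-O8 at 2.33 Å (0.02).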